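`CC(=O)c1cc[c:8]([N:4]=[N+:5]=[N-:2])[n:1]n1`

In the reactant, an azide group sits on ring carbon C8 of a pyridazine, and ring nitrogen N1 stands directly next to C8: `CC(=O)c1cc[c:8]([N:4]=[N+:5]=[N-:2])[n:1]n1>>CC(=O)c1cc[c:8]2[n:4][n:5][n:2][n:1]2n1`. The step drawn here, read from left to right, is an azide-tetrazole ring closure. The azide chain runs from C8 through N4 and N5 to the terminal N2, with a formal positive charge on N5 and a formal negative charge on N2. N1 is bonded to C8 and to the other ring nitrogen. An acetyl group stands on the ring carbon opposite C8, and that carbon is bonded to the other ring nitrogen. The product is a bicycle with two fused rings, one of five atoms and one of six. The one new bond is N1-N2, which joins the terminal azide nitrogen to the ring nitrogen, and the drawing shows no bond gone. The new ring consists of C8, N4, N5, N2 and N1, with C8 and N1 shared by both rings. N1 now has three neighbours: C8, N2 and the other ring nitrogen. The formal charges of the azide are gone in the drawing of the product, and C8-N4 and N5-N2 stand as bonds inside the new ring. Electronic energies in the gas phase are used throughout; a reaction energy is the difference between the reactant and the product, each at its lowest located minimum; the geometries come from B3LYP-D3(BJ)/def2-SVP and stay the same at both levels. From B3LYP-D3(BJ)/def2-SVP to ωB97M-V/def2-TZVP this step's reaction energy goes from -3.6 kcal/mol to -8.8 kcal/mol: the reaction energy shifts by -5.2 kcal/mol. Within the class, over 401 counted steps, the same change of level shifts the reaction energy by -5.7 kcal/mol in the median, by -6.2 kcal/mol to -5.1 kcal/mol in eight of ten; this step is among those counted and lies inside that span. For a further step in this class, the reaction energy at ωB97M-V/def2-TZVP is estimated as the one at B3LYP-D3(BJ)/def2-SVP less 5.7 kcal/mol, allowing 0.6 kcal/mol (how far the span above reaches from its median); the margin tells how well the one level can stand in for the other in this class, not how accurate either is. On this step: -3.6 kcal/mol less 5.7 kcal/mol gives -9.3 kcal/mol, where ωB97M-V/def2-TZVP gives -8.8 kcal/mol; the difference, 0.5 kcal/mol, is inside the margin.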